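Start with the bonds you have to make and break in `COC(=O)[N:5]=[N+:1]=[N-:2].c1coc([C:6]#[CH:8])c1>>COC(=O)[n:5]1[n:1][n:2][c:6](-c2ccco2)[cH:8]1`. N5-C8 forms, N2-C6 forms, and no bond breaks. Now read the drawing with me. In `COC(=O)[N:5]=[N+:1]=[N-:2]` you have a chain of three nitrogens, N5, N1 and N2. N5 carries the methoxycarbonyl group, N1 has the formal plus charge and N2 the formal minus charge. N1-N2 is drawn as a double bond. In `c1coc([C:6]#[CH:8])c1` you have C8-C6 drawn as a triple bond, with the furan ring on C6 and a hydrogen on C8. Read the product `COC(=O)[n:5]1[n:1][n:2][c:6](-c2ccco2)[cH:8]1` next: the end with the methoxycarbonyl group, N5, is tied to C8, and the bare end of the chain, N2, is tied to C6. You can walk round the new ring there: N5, N1, N2, C6, C8 and back to N5.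

The step drawn here, read from left to right, is a 1,3-dipolar cycloaddition of an azide to an alkyne.

Now you walk the path, from the reactant end onward. You need two conventions for that. Throughout, the setting, unless another is named: electronic energy, B3LYP-D3(BJ)/def2-SVP, the gas phase, with a barrier measured from the complex of the two partners. Alongside that, bond orders are Wiberg bond orders in the IAO basis.

Take N5 and C8, and N2 and C6, and note their distances: at 4% of the stretch of the path in which the bonds change, the electronic energy at B3LYP-D3(BJ)/def2-SVP in the gas phase is 12.4 kcal/mol above the complex of the two partners, with N5-C8 at 2.40 Å (bond order 0.08), N2-C6 at 2.62 Å (0.07).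

Where does the transition state lie? The transition state comes at 33% of the stretch of the path in which the bonds change. And how does that stand in the bonds themselves, early or late? At the transition state the two forming bonds stand, on average, at 22% of their change in bond order; under 40% counts as early and over 60% as late, so it is early; the per cent of the stretch measures something else, the place on the way. Which of the two new bonds has come further there? At the transition state, N5-C8 and N2-C6 are about equally far along. How high does the energy stand at that transition state? The climb comes to a barrier of 17.2 kcal/mol at B3LYP-D3(BJ)/def2-SVP in the gas phase, in electronic energy, above the complex of the two partners, beside a barrier of 22.7 kcal/mol at ωB97M-V/def2-TZVP//B3LYP-D3(BJ)/def2-SVP in the gas phase, in electronic energy, above the complex of the two partners.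

Do N5-C8 and N2-C6 change together, or one after the other? Along the path N2-C6 and N5-C8 change together. And where does each reach the middle of its change? N5-C8 reaches half of its change at 57% of the stretch of the path in which the bonds change, and N2-C6 reaches half of its change at 57% of that stretch.

Now go on along the path and look again at N5-C8 and N2-C6: at 97% of the stretch of the path in which the bonds change, the electronic energy at B3LYP-D3(BJ)/def2-SVP in the gas phase is 41.3 kcal/mol below the complex of the two partners, with N5-C8 at 1.49 Å (bond order 1.11), N2-C6 at 1.45 Å (1.16). From the point at 97% of that stretch the energy has 23.0 kcal/mol yet to fall to the minimum at the product end of the path. The step has a reaction energy of -64.3 kcal/mol at B3LYP-D3(BJ)/def2-SVP in the gas phase, in electronic energy, between the minima at the two ends of the path.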